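On the left of `C[B:7](C)[CH2:8]/[CH:3]=[CH:4]/c1cccnc1>>C[B:7](C)[C@H:4](c1cccnc1)[CH:3]=[CH2:8]`, B7 carries two methyl groups and sits on the methylene carbon C8. C8 is joined to C3, C3 and C4 share the double bond, and C4 bears a pyridine ring and one hydrogen. On the right, B7 stands on C4, which now carries four different groups, while C3 and C8 make up a terminal vinyl group. The bond B7-C4 forms, B7-C8 breaks, C3-C4 drops to a single bond and C8-C3 rises to a double bond.

As drawn, from left to right, this step is a 1,3-borotropic shift of an allylboron compound.

How high should the barrier be? The forecaster reasoned that the vacant orbital on tricoordinate boron would make the shift easy. It reasoned that the two methyl groups would keep boron electrophilic and add no penalty. The forecaster expected the pyridine ring to stabilise the reactant through conjugation with the C3-C4 double bond. The forecaster thought the ring would also delocalize a partial positive charge at C4 in the transition state. The forecaster judged that a secondary carbon receiving boron would offset part of that help. From these effects the forecaster inferred a figure for the barrier.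

Where should the step end? The forecaster expected an uphill step, since the conjugated, disubstituted alkene of the reactant would give way to an isolated terminal vinyl group. It reasoned that the lost conjugation and alkene substitution would both cost energy. It argued that the benzylic-type placement of boron would compensate for this only in part.

Energies are given in electronic energy at ωB97M-V/def2-TZVP//B3LYP-D3(BJ)/def2-SVP in the gas phase, unless something else is named, and a barrier is counted from the reactant at its lowest located minimum. The calculation gives a barrier of 13.8 kcal/mol in electronic energy above the reactant at its lowest located minimum at ωB97M-V/def2-TZVP//B3LYP-D3(BJ)/def2-SVP in the gas phase. The blind forecast of 16.0 kcal/mol for the barrier in electronic energy above the reactant at its lowest located minimum at ωB97M-V/def2-TZVP//B3LYP-D3(BJ)/def2-SVP in the gas phase came out 2.2 kcal/mol too high.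

From where else can the climb be counted? The path itself offers a second starting point, and there the calculation has a barrier of 13.1 kcal/mol in electronic energy above the minimum at the reactant end of the path at ωB97M-V/def2-TZVP//B3LYP-D3(BJ)/def2-SVP in the gas phase.

What do other levels make of the same saddle point? On the geometries optimised at B3LYP-D3(BJ)/def2-SVP, the saddle point's and those of the minima on both sides, the barrier in electronic energy above the reactant at its lowest located minimum in the gas phase comes to 16.5 kcal/mol at B3LYP-D3(BJ)/def2-SVP, 12.5 kcal/mol at M06-2X/6-311+G(d,p), 11.4 kcal/mol at PBE0-D3(BJ)/def2-SVP, 15.1 kcal/mol at ωB97X-D/6-311+G(d,p) and 13.8 kcal/mol at ωB97M-V/def2-TZVP. Each can be set against the level that made the geometries. In electronic energy in the gas phase, the change from B3LYP-D3(BJ)/def2-SVP to M06-2X/6-311+G(d,p)//B3LYP-D3(BJ)/def2-SVP lowers the barrier, counted from the reactant at its lowest located minimum, by 4.0 kcal/mol. Next, in electronic energy in the gas phase, the change from B3LYP-D3(BJ)/def2-SVP to PBE0-D3(BJ)/def2-SVP//B3LYP-D3(BJ)/def2-SVP lowers the barrier, counted from the reactant at its lowest located minimum, by 5.1 kcal/mol. Then, in electronic energy in the gas phase, the change from B3LYP-D3(BJ)/def2-SVP to ωB97X-D/6-311+G(d,p)//B3LYP-D3(BJ)/def2-SVP lowers the barrier, counted from the reactant at its lowest located minimum, by 1.4 kcal/mol.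

Continuum media come last, with two models for each of two solvents. For one solvent, going from the gas phase to a conductor-like polarizable continuum model of acetonitrile at B3LYP-D3(BJ)/def2-SVP, in electronic energy, moves the barrier, counted from the reactant at its lowest located minimum, by 0.4 kcal/mol, which counts as about the same, and going from the gas phase to the SMD (solvation model based on density) continuum model of acetonitrile at B3LYP-D3(BJ)/def2-SVP, in electronic energy, moves the barrier, counted from the reactant at its lowest located minimum, by 0.1 kcal/mol, which counts as about the same. For the other solvent, going from the gas phase to a conductor-like polarizable continuum model of toluene at B3LYP-D3(BJ)/def2-SVP, in electronic energy, moves the barrier, counted from the reactant at its lowest located minimum, by 0.2 kcal/mol, which counts as about the same, and going from the gas phase to the SMD (solvation model based on density) continuum model of toluene at B3LYP-D3(BJ)/def2-SVP, in electronic energy, moves the barrier, counted from the reactant at its lowest located minimum, by 0.3 kcal/mol, which counts as about the same.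

Where does the step lead? The step has a reaction energy of 3.9 kcal/mol in electronic energy between the minima at the two ends of the path at ωB97M-V/def2-TZVP//B3LYP-D3(BJ)/def2-SVP in the gas phase. The calculation also finds a reaction energy of 5.7 kcal/mol in electronic energy between the minima at the two ends of the path at B3LYP-D3(BJ)/def2-SVP in the gas phase. The same step shows a reaction energy of 4.6 kcal/mol in electronic energy between the separate, relaxed molecules of the two sides at ωB97M-V/def2-TZVP//B3LYP-D3(BJ)/def2-SVP in the gas phase. The blind forecast of 5.0 kcal/mol for the reaction energy in electronic energy between the separate, relaxed molecules of the two sides at ωB97M-V/def2-TZVP//B3LYP-D3(BJ)/def2-SVP in the gas phase came out 0.4 kcal/mol too high, which counts as a hit.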